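In `[H]/[N:7]=[N:1]/[CH:2](O)[C:4](=O)OC>>CO[C:4](=O)[NH:7]/[N:1]=[CH:2]/O`, the bond to be made is N7-C4 and the bond to be broken is C4-C2. The steps classed with this one are steps that start from one molecule, taken from a public data set and computed anew; they share one pattern of bonds with it: a carbon-nitrogen bond forms, a carbon-carbon bond breaks, a carbon-nitrogen single bond becomes a double bond and a nitrogen-nitrogen double bond becomes a single bond. In the steps of one class the same bonds change and the same ones share an atom; the members have at most 10 non-hydrogen atoms.

What is the reactant? It is an open chain with a double bond between the two nitrogens. N7 is the terminal nitrogen and bears one hydrogen. N1 is bonded to C2, which carries a hydroxyl group and one hydrogen. C2 is also bonded to C4, the carbonyl carbon of a methyl ester group, with its carbonyl oxygen and its methoxy group.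

Which partner does C4 exchange? C4-C2 breaks and N7-C4 forms, in the same step: the carbonyl carbon is bonded to C2 in the reactant and to N7 in the product.

What becomes of the chain between those two atoms? C2-N1 rises to a double bond, and N7-N1 drops to a single bond.

Which atoms make up the reacting core? N7, N1, C2 and C4 are the reacting atoms, and at the saddle point they form a ring of four atoms.

What is new in the product? N7 now bears C4 and belongs to a methyl carbamate group, and C2 is now a hydroxyl-bearing carbon doubly bonded to N1.

The two barriers told here count from the minimum at the reactant end of the path; in this class one molecule passes through the saddle point; all at B3LYP-D3(BJ)/def2-SVP in the gas phase, the geometries and harmonic frequencies too. A barrier with zero-point energy is the electronic barrier plus the change in the energy that vibrations retain at absolute zero. -2.2 kcal/mol: that is the correction of this step, whose barrier is 52.4 kcal/mol in electronic energy and 50.2 kcal/mol with zero-point energy. Four in five of 31 counted steps of the class show a correction from -2.9 kcal/mol to -1.4 kcal/mol, median -2.1 kcal/mol; this step's correction lies inside that range. A margin of 0.8 kcal/mol around the electronic barrier less 2.1 kcal/mol took in at least four in five of these steps: keep it for a further step. The rule's answer for this step is 50.3 kcal/mol, the calculated barrier 50.2 kcal/mol; they part by 0.1 kcal/mol: inside the margin.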